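`C=CC[N+:3](=[CH2:8])[O-:1].C[C:9]#[C:4]C(F)(F)F`

Let us start with the bonds. C8-C4 forms and O1-C9 forms; those are the two new links between the partners. On the board we have `C=CC[N+:3](=[CH2:8])[O-:1]` and `C[C:9]#[C:4]C(F)(F)F`, and the whole change is `C=CC[N+:3](=[CH2:8])[O-:1].C[C:9]#[C:4]C(F)(F)F>>C=CC[N:3]1[CH2:8][C:4](C(F)(F)F)=[C:9](C)[O:1]1`.

Now we read the atoms. In the first partner N3 carries a formal positive charge and O1 a formal negative one. N3 also holds the allyl group, and C8 is a methylene end, doubly bonded to N3. In the alkyne, C4 bears the trifluoromethyl group and C9 bears the methyl group. So the methylene carbon meets the carbon with the trifluoromethyl group, and the oxygen meets the carbon with the methyl group. Along the way C8-N3 drops to a single bond, and the triple bond C4-C9 goes to the double bond that we see in `C=CC[N:3]1[CH2:8][C:4](C(F)(F)F)=[C:9](C)[O:1]1`. The formal charges on N3 and O1 are gone in the product. At the saddle point the reacting atoms form a ring of five atoms: O1, N3, C8, C4 and C9.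

The saddle point and the minima on both sides of it were optimised at B3LYP-D3(BJ)/def2-SVP in the gas phase. Every other level that we look at is a single point on those structures. What do we want to know? How high is the barrier of this step? And what does each of the other levels do to it, starting from the geometry's own level?

We need a convention for the energies: barriers are counted from the complex of the two partners; unless something else is named they are given in electronic energy, in the gas phase, at B3LYP-D3(BJ)/def2-SVP.

We take the shifts one level at a time, beginning with the level that shares its basis set with the geometry's own. In electronic energy in the gas phase, the change from B3LYP-D3(BJ)/def2-SVP to B3LYP/def2-SVP//B3LYP-D3(BJ)/def2-SVP raises the barrier, counted from the complex of the two partners, by 1.6 kcal/mol. Next we look at the second basis set on our list: in electronic energy in the gas phase, the change from B3LYP-D3(BJ)/def2-SVP to B3LYP/6-31G(d)//B3LYP-D3(BJ)/def2-SVP raises the barrier, counted from the complex of the two partners, by 1.5 kcal/mol (this shift includes the effect of dropping the dispersion correction). With that basis set kept, we turn to the next name: in electronic energy in the gas phase, the change from B3LYP-D3(BJ)/def2-SVP to M06-2X/6-31G(d)//B3LYP-D3(BJ)/def2-SVP moves the barrier, counted from the complex of the two partners, by 0.9 kcal/mol, which counts as about the same. One level remains, and there in electronic energy in the gas phase, the change from B3LYP-D3(BJ)/def2-SVP to PBE0-D3(BJ)/def2-TZVP//B3LYP-D3(BJ)/def2-SVP moves the barrier, counted from the complex of the two partners, by 0.9 kcal/mol, which counts as about the same.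

Now the barriers themselves, in the same order. For the geometry's own level we write down a barrier of 12.4 kcal/mol in electronic energy above the complex of the two partners at B3LYP-D3(BJ)/def2-SVP in the gas phase. Under it on the board goes a barrier of 14.0 kcal/mol in electronic energy above the complex of the two partners at B3LYP/def2-SVP//B3LYP-D3(BJ)/def2-SVP in the gas phase. The third line is a barrier of 13.9 kcal/mol in electronic energy above the complex of the two partners at B3LYP/6-31G(d)//B3LYP-D3(BJ)/def2-SVP in the gas phase. Then comes a barrier of 13.2 kcal/mol in electronic energy above the complex of the two partners at M06-2X/6-31G(d)//B3LYP-D3(BJ)/def2-SVP in the gas phase. The column of barriers closes with a barrier of 11.5 kcal/mol in electronic energy above the complex of the two partners at PBE0-D3(BJ)/def2-TZVP//B3LYP-D3(BJ)/def2-SVP in the gas phase.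

What about the energy of the step from one end of the path to the other? The calculation finds a reaction energy in electronic energy between the minima at the two ends of the path at B3LYP-D3(BJ)/def2-SVP in the gas phase that comes to -47.3 kcal/mol. Beside it we set a reaction energy in electronic energy between the minima at the two ends of the path at B3LYP/def2-SVP//B3LYP-D3(BJ)/def2-SVP in the gas phase that comes to -46.2 kcal/mol. The next entry is a reaction energy in electronic energy between the minima at the two ends of the path at B3LYP/6-31G(d)//B3LYP-D3(BJ)/def2-SVP in the gas phase that comes to -47.6 kcal/mol. After that we have a reaction energy in electronic energy between the minima at the two ends of the path at M06-2X/6-31G(d)//B3LYP-D3(BJ)/def2-SVP in the gas phase that comes to -54.5 kcal/mol. The final entry is a reaction energy in electronic energy between the minima at the two ends of the path at PBE0-D3(BJ)/def2-TZVP//B3LYP-D3(BJ)/def2-SVP in the gas phase that comes to -52.8 kcal/mol.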